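`N#[C:6][O:1][C:4](=O)[NH2:2]`

At the saddle point of this step the reacting atoms form a ring of four atoms: N2, C6, O1 and C4. Start from the reactant, `N#[C:6][O:1][C:4]([NH2:2])=O`. O1 links the cyano carbon C6 to the carbonyl carbon C4, and the amino nitrogen N2 is bonded to C4. The products are `O=[C:4]=[O:1]` and `N#[C:6][NH2:2]`. Reading one side against the other, the N2-C6 bond forms, O1-C6 breaks and C4-N2 breaks, while C4-O1 rises to a double bond. So the amino group passes from the carbonyl carbon to the cyano carbon, and the carbonyl end leaves as a molecule of its own.

Reading a result like this, I want to know two things. How high is the barrier? And how much does that number change when I swap the level of theory?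

The saddle point and the minima on both sides were optimised at B3LYP-D3(BJ)/def2-SVP in the gas phase. That is the geometry's own level, and every other level here is a single point on those structures. For the bookkeeping, unless something else is named, an energy here is an electronic energy at B3LYP-D3(BJ)/def2-SVP in the gas phase, and a barrier is counted from the minimum at the reactant end of the path.

The calculation gives a 51.2 kcal/mol barrier in electronic energy above the minimum at the reactant end of the path at B3LYP-D3(BJ)/def2-SVP in the gas phase. For the step as a whole it returns a reaction energy in electronic energy between the minima at the two ends of the path at B3LYP-D3(BJ)/def2-SVP in the gas phase that comes to -18.3 kcal/mol.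

Next comes B3LYP/def2-SVP, the same basis set with the dispersion term taken out. That single point yields a 51.4 kcal/mol barrier in electronic energy above the minimum at the reactant end of the path at B3LYP/def2-SVP//B3LYP-D3(BJ)/def2-SVP in the gas phase. Across the whole step it yields a reaction energy in electronic energy between the minima at the two ends of the path at B3LYP/def2-SVP//B3LYP-D3(BJ)/def2-SVP in the gas phase that comes to -18.9 kcal/mol. What does the dispersion term do to the barrier? At B3LYP-D3(BJ)/def2-SVP, in electronic energy, the D3(BJ) dispersion term moves the barrier, counted from the minimum at the reactant end of the path, by 0.2 kcal/mol, which counts as about the same.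

Last comes a level that changes both the functional and the basis set. What does the saddle point cost there? This single point comes to a 52.6 kcal/mol barrier in electronic energy above the minimum at the reactant end of the path at M06-2X/def2-TZVP//B3LYP-D3(BJ)/def2-SVP in the gas phase. For the whole step the calculation has a reaction energy in electronic energy between the minima at the two ends of the path at M06-2X/def2-TZVP//B3LYP-D3(BJ)/def2-SVP in the gas phase that comes to -18.3 kcal/mol. And the shift against the geometry's own level? In electronic energy in the gas phase, the change from B3LYP-D3(BJ)/def2-SVP to M06-2X/def2-TZVP//B3LYP-D3(BJ)/def2-SVP raises the barrier, counted from the minimum at the reactant end of the path, by 1.5 kcal/mol.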